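Start with what sits on the reacting atoms. In the nitrile oxide `Clc1ccccc1[C:2]#[N+:5][O-:6]`, C2 carries a benzene ring with a chlorine on the ring carbon next to the point of attachment, and C2 is joined through N5 to O6. The alkyne `C[C:4]#[CH:9]` has a methyl group on C4 and a plain hydrogen on C9. C2 and O6 are the two ends that must bond to the two alkyne carbons, and there are two ways of lining them up.

The substituted carbon at oxygen path forms C2-C9 and O6-C4: `Clc1ccccc1[C:2]#[N+:5][O-:6].C[C:4]#[CH:9]>>C[c:4]1[o:6][n:5][c:2](-c2ccccc2Cl)[cH:9]1`. It ends as `C[c:4]1[cH:9][c:2](-c2ccccc2Cl)[n:5][o:6]1`, with the methyl-bearing carbon bonded to the ring oxygen. The substituted carbon at carbon path forms C2-C4 and O6-C9 and ends as `Cc1conc1-c1ccccc1Cl`, with the methyl-bearing carbon bonded to the carbon that holds the chlorophenyl ring. Each product has a ring of five atoms.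

The forecaster reasoned that the large aryl group on C2 would meet the open terminal carbon C9 on the first path, and that the small oxygen would take C4. It argued that the electronic pairing would point the same way, with C2 as the electrophilic end and C9 as the donor-like carbon. The forecaster expected that on the other path the aryl group and the methyl group would get in each other's way. It judged that a methyl group would bring only a moderate penalty. The forecaster expected that the substituted carbon at oxygen path would have the lower barrier, and it reasoned that the gap would stay moderate.

Unless the sentence names something else, read every energy as electronic energy at ωB97M-V/def2-TZVP on geometries from B3LYP-D3(BJ)/def2-SVP in the gas phase and every barrier as measured from the separated molecules. On the barriers of the two paths, the blind forecast that the substituted carbon at oxygen path would have the lower barrier holds: the barrier in electronic energy above the separated molecules at ωB97M-V/def2-TZVP//B3LYP-D3(BJ)/def2-SVP in the gas phase on the substituted carbon at oxygen path, 15.1 kcal/mol, is lower than that on the substituted carbon at carbon path, 16.3 kcal/mol. The blind forecast of 3.0 kcal/mol for the gap by which the substituted carbon at oxygen path would lie below the other, both barriers taken in electronic energy above the separated molecules at ωB97M-V/def2-TZVP//B3LYP-D3(BJ)/def2-SVP in the gas phase, came out 1.8 kcal/mol too large, which counts as a hit.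

Now to the saddle points, where the reacting atoms form a ring of five atoms on either path. Measuring the new bonds, the optimised structures have 2.19 Å for C2-C9 and 2.39 Å for O6-C4 at the transition state of the substituted carbon at oxygen path, and 2.24 Å for C2-C4 and 2.27 Å for O6-C9 at the transition state of the substituted carbon at carbon path. Set side by side, the barrier in electronic energy above the separated molecules at ωB97M-V/def2-TZVP//B3LYP-D3(BJ)/def2-SVP in the gas phase of the substituted carbon at carbon path lies 1.2 kcal/mol above that of the substituted carbon at oxygen path. The substituted carbon at oxygen path is favoured over the substituted carbon at carbon path, of the paths computed.

What do the two transition states look like beyond their distances? By bond order is meant the Wiberg bond order in the IAO basis, at B3LYP-D3(BJ)/def2-SVP. On that measure, the mean share of their change in bond order that the two forming bonds have made at the transition state of the substituted carbon at oxygen path, 19%, and that at the transition state of the substituted carbon at carbon path, 21%, are about the same, and the transition state is early in both paths. The two new bonds of each path can also be set against each other: the synchronicity at the transition state of the substituted carbon at carbon path, 0.94, is larger than that at the transition state of the substituted carbon at oxygen path, 0.82. For the second path the calculation adds that at the transition state of the substituted carbon at carbon path, C2-C4 and O6-C9 are about equally far along.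

At the product end of the two paths, the reaction energy in electronic energy between the separate, relaxed molecules of the two sides at ωB97M-V/def2-TZVP//B3LYP-D3(BJ)/def2-SVP in the gas phase on the substituted carbon at oxygen path, -84.5 kcal/mol, is lower than that on the substituted carbon at carbon path, -81.2 kcal/mol. A second pair of barriers stands beside the first: a barrier of 11.1 kcal/mol in electronic energy above the separated molecules at B3LYP-D3(BJ)/def2-SVP in the gas phase on the substituted carbon at oxygen path, and a barrier of 12.1 kcal/mol in electronic energy above the separated molecules at B3LYP-D3(BJ)/def2-SVP in the gas phase on the substituted carbon at carbon path.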